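How high is the barrier of this step, and how far does the number differ from one level of theory to another?

Start with the ring of reacting atoms in `[CH:6]#[N+:9][NH-:5].CCO[C:8]1=[CH:2]CCC1>>CCO[C@@:8]12CCC[C@@H:2]1[NH:5][N:9]=[CH:6]2`: at the saddle point it has five atoms, C6, N9, N5, C2 and C8. As drawn, from left to right, this step is a 1,3-dipolar cycloaddition of a nitrile imine to an alkene.

Now read the structures. One molecule on the left is a chain of three heavy atoms: C6 carries a hydrogen and is triple-bonded to N9, which bears the positive formal charge, and N5 carries a hydrogen and the negative formal charge. The other molecule is a five-membered carbon ring with a double bond between C8 and C2, and C8 carries the ethoxy group. Two bonds form, C6-C8 and N5-C2. C8-C2 drops to a single bond. C6-N9 is drawn triple on the left and double on the right. In the product the two rings share C8-C2, and neither formal charge remains.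

The drawing stops there, and the energies remain open. How high is the barrier, how much energy separates the two sides, and how far do these numbers differ between levels? The saddle point and the minima on both sides were optimised at B3LYP-D3(BJ)/def2-SVP, and each further level here is a single point on those geometries.

Energies are given in electronic energy at B3LYP-D3(BJ)/def2-SVP in the gas phase and a barrier is counted from the separated molecules, unless something else is named. For the geometry's own level, the calculation finds an 8.9 kcal/mol barrier above the separated molecules, in electronic energy at B3LYP-D3(BJ)/def2-SVP in the gas phase. Between the two sides stands a reaction energy of -59.4 kcal/mol between the separate, relaxed molecules of the two sides, in electronic energy at B3LYP-D3(BJ)/def2-SVP in the gas phase.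

The first single point gives a 10.9 kcal/mol barrier above the separated molecules, in electronic energy at M06-2X/6-311+G(d,p)//B3LYP-D3(BJ)/def2-SVP in the gas phase. For the two sides it has a reaction energy of -64.9 kcal/mol between the separate, relaxed molecules of the two sides, in electronic energy at M06-2X/6-311+G(d,p)//B3LYP-D3(BJ)/def2-SVP in the gas phase. From B3LYP-D3(BJ)/def2-SVP to M06-2X/6-311+G(d,p)//B3LYP-D3(BJ)/def2-SVP the barrier, counted from the separated molecules, rises by 2.0 kcal/mol; both barriers are in electronic energy in the gas phase.

The second single point keeps the same name before the slash and has a 14.1 kcal/mol barrier above the separated molecules, in electronic energy at M06-2X/def2-TZVP//B3LYP-D3(BJ)/def2-SVP in the gas phase. The two sides stand at a reaction energy of -61.0 kcal/mol between the separate, relaxed molecules of the two sides, in electronic energy at M06-2X/def2-TZVP//B3LYP-D3(BJ)/def2-SVP in the gas phase. From B3LYP-D3(BJ)/def2-SVP to M06-2X/def2-TZVP//B3LYP-D3(BJ)/def2-SVP the barrier, counted from the separated molecules, rises by 5.2 kcal/mol; both barriers are in electronic energy in the gas phase.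

On the same geometries the third single point yields a 12.0 kcal/mol barrier above the separated molecules, in electronic energy at ωB97X-D/6-311+G(d,p)//B3LYP-D3(BJ)/def2-SVP in the gas phase. Its figure for the two sides is a reaction energy of -65.2 kcal/mol between the separate, relaxed molecules of the two sides, in electronic energy at ωB97X-D/6-311+G(d,p)//B3LYP-D3(BJ)/def2-SVP in the gas phase. From B3LYP-D3(BJ)/def2-SVP to ωB97X-D/6-311+G(d,p)//B3LYP-D3(BJ)/def2-SVP the barrier, counted from the separated molecules, rises by 3.1 kcal/mol; both barriers are in electronic energy in the gas phase.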